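How does `[CH2-]/[N+](C)=C/C(C)=O` join `C#CC(F)F`, and does it matter which end of the alkyne meets which end of the other molecule?

Let us start with what both ways of joining share. With labels, the starting molecules are `C/[N+:8]([CH2-:9])=[CH:2]\[C:7](C)=O` and `FC(F)[C:4]#[CH:3]`. In the first, N8 carries a methyl group and is bonded to both C2 and C9. N8 has the formal positive charge, and the methylene end C9 has the formal negative one. C2 holds one hydrogen and the acetyl group, attached through C7. In the second molecule, C3 is the terminal alkyne carbon and C4 holds the difluoromethyl group. Whichever way the molecules meet, two new carbon-carbon bonds form. Each product is a five-membered ring containing one nitrogen. C3-C4, drawn triple at the start, is drawn double in that ring, and C2-N8, drawn double at the start, is drawn single.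

The fork lies in which alkyne carbon goes to which end. On the substituted carbon at substituted carbon path, C2-C4 and C9-C3 form: `C/[N+:8]([CH2-:9])=[CH:2]\[C:7](C)=O.FC(F)[C:4]#[CH:3]>>C[N:8]1[CH2:9][CH:3]=[C:4](C(F)F)[C@H:2]1[C:7](C)=O`. Here C2, with its acetyl group, meets C4, with its difluoromethyl group, and the product is `C[C:7](=O)[C@@H:2]1[C:4](C(F)F)=[CH:3][CH2:9][N:8]1C`. On the substituted carbon at unsubstituted carbon path, C2-C3 and C9-C4 form instead: `C/[N+:8]([CH2-:9])=[CH:2]\[C:7](C)=O.FC(F)[C:4]#[CH:3]>>C[N:8]1[CH2:9][C:4](C(F)F)=[CH:3][C@H:2]1[C:7](C)=O`. That route gives `CC(=O)[C@@H]1C=C(C(F)F)CN1C`.

We need one convention for what comes next: bond orders are Wiberg bond orders in the IAO basis, at B3LYP-D3(BJ)/def2-SVP. Now we can put the open questions. How far has each new bond come at each transition state? How high is each barrier? And what distinguishes the two transition states?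

Take the substituted carbon at substituted carbon path, whose transition state has the acetyl carbonyl group s-cis to the C2-N8 bond. C2-C4 has made 18% of its change in bond order at the transition state of the substituted carbon at substituted carbon path, and C9-C3 has made 25% of its change in bond order. On average the two forming bonds stand at 22% of their change in bond order.

The substituted carbon at unsubstituted carbon path also passes through a transition state with the acetyl carbonyl group s-cis to the C2-N8 bond. Here, C2-C3 has made 21% of its change in bond order at the transition state of the substituted carbon at unsubstituted carbon path, and C9-C4 has made 22% of its change in bond order. On average the two forming bonds stand at 22% of their change in bond order.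

With both transition states in view, we can ask how high each barrier is. Unless something else is named, an energy here is an electronic energy at ωB97M-V/def2-TZVP on geometries from B3LYP-D3(BJ)/def2-SVP in the gas phase and a barrier is counted from the separated molecules. In the calculation, the barrier in electronic energy above the separated molecules at ωB97M-V/def2-TZVP//B3LYP-D3(BJ)/def2-SVP in the gas phase on the substituted carbon at unsubstituted carbon path, 0.7 kcal/mol, and that on the substituted carbon at substituted carbon path, 0.3 kcal/mol, are about the same. As for the gap, the barrier in electronic energy above the separated molecules at ωB97M-V/def2-TZVP//B3LYP-D3(BJ)/def2-SVP in the gas phase of the substituted carbon at substituted carbon path and that of the substituted carbon at unsubstituted carbon path lie 0.4 kcal/mol apart, which counts as about the same.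

Does the calculation single out one path? The substituted carbon at substituted carbon path and the substituted carbon at unsubstituted carbon path lie too close to name a winner.

Now let us compare the transition states, one question at a time. How do they stand in overall progress? The mean share of their change in bond order that the two forming bonds have made at the transition state of the substituted carbon at unsubstituted carbon path, 22%, and that at the transition state of the substituted carbon at substituted carbon path, 22%, are about the same. How evenly do the two forming bonds advance? The synchronicity at the transition state of the substituted carbon at substituted carbon path, 0.83, is smaller than that at the transition state of the substituted carbon at unsubstituted carbon path, 0.97. Looking closely at the second path, at the transition state of the substituted carbon at unsubstituted carbon path, C9-C4 and C2-C3 are about equally far along. Where do the saddle points lie along their paths? The transition state is early in both paths.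

Then there are the products of the two routes. Computed from the relaxed structures, the reaction energy in electronic energy between the separate, relaxed molecules of the two sides at ωB97M-V/def2-TZVP//B3LYP-D3(BJ)/def2-SVP in the gas phase on the substituted carbon at unsubstituted carbon path, -80.8 kcal/mol, and that on the substituted carbon at substituted carbon path, -80.3 kcal/mol, are about the same.

Last comes a second look at the barriers, for you to set beside the first pair: the barrier in electronic energy above the separated molecules at B3LYP-D3(BJ)/def2-SVP in the gas phase on the substituted carbon at unsubstituted carbon path, -2.1 kcal/mol, is higher than that on the substituted carbon at substituted carbon path, -3.5 kcal/mol.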